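Which bonds have to be made and broken in `C[C@:9]1(C(F)F)[CH2:1][O:4][C:2]1=O>>C[C:9](C(F)F)=[CH2:1].O=[C:2]=[O:4]`?

As drawn, from left to right, this step is a loss of carbon dioxide from a beta-lactone ([2+2] cycloreversion to an alkene).

Two bonds break, C9-C2 and C1-O4, and no atoms that stand apart on the left become bonded on the right. C9-C1 rises to a double bond, and O4-C2 rises to a double bond. The molecule on the left is a four-membered cyclic ester. Cutting its ring at those two places gives two molecules. One is an alkene with a methylene end at C1 and, at C9, a methyl group and a difluoromethyl group. The other is carbon dioxide, in which C2 holds O4 and the oxygen that was its carbonyl oxygen in the ester. C9 is a stereocentre as drawn in the ester, and as an alkene carbon bearing the double bond to the methylene end it is a stereocentre no longer. The two fluorine atoms stand on the carbon attached to C9, outside the ring.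

Both reaction energies are taken between the separate, relaxed molecules of the two sides, the reactant side's energy being taken off the product side's; the geometries, the harmonic frequencies and the energies all come from one level, B3LYP-D3(BJ)/def2-SVP in the gas phase; the class is one in which one molecule becomes two; 298.15 K, every species an ideal gas at 1 atm. This step's reaction energy is -11.2 kcal/mol in electronic energy and -25.5 kcal/mol in free energy: a correction of -14.3 kcal/mol. One molecule ends as two, so vibration has turned into free motion: the entropy term alone comes to -12.1 kcal/mol; zero-point energy and thermal enthalpy make up the other -2.2 kcal/mol of the correction. Taking every class together, over 8,144 computed steps in which one molecule becomes two, none larger than 24 non-hydrogen atoms, -15.1 kcal/mol is the median correction, and from -17.1 kcal/mol to -13.3 kcal/mol lie four in five; for a similar step of a class not counted here: take 15.1 kcal/mol off its electronic reaction energy; margin 2.0 kcal/mol. That margin comes from the steps counted, most of which lose a small molecule, and does not hold for every class: many steps that split a molecule take off about 18 kcal/mol. Among 172 counted steps of this class the median correction is -13.4 kcal/mol; -14.3 kcal/mol to -13.1 kcal/mol holds four in five; this step's own correction lies at the lower end of that range. With the class known, take 13.4 kcal/mol off a further step's electronic reaction energy to get the one in free energy, with a margin of 0.9 kcal/mol (how far that range reaches from its median); neither margin says how accurate a reaction energy is at this level: each measures the spread of the correction. For this step the count of molecules alone leads to -26.3 kcal/mol, the calculation to -25.5 kcal/mol: a gap of 0.8 kcal/mol, inside the count's margin of 2.0 kcal/mol. The class's rule yields -11.2 kcal/mol less 13.4 kcal/mol, that is -24.6 kcal/mol, and leaves 0.9 kcal/mol to the computed -25.5 kcal/mol: inside the class's margin of 0.9 kcal/mol; here the coarser rule comes nearer.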